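You asked: in `Cl[C:2]#[N+:9][O-:8].C[C:4](c1ncco1)=[S:3]>>C[C@:4]1(c2ncco2)[O:8][N:9]=[C:2](Cl)[S:3]1` and its three relatives, how far does the barrier move when the group on C4 is changed, and what else moves with it?

Begin with the bonds. Two bonds have to be made, C2-S3 and O8-C4, and both of them are new in every member. Nothing has to break as drawn: every pair of atoms joined at the start is still joined at the end. Two existing bonds are redrawn instead. S3-C4 is a double bond on the left and drops to a single bond on the right. C2-N9 is drawn triple on the left and double on the right. O8-N9 stands as a single bond on both sides, although in the reactant O8 carries a negative formal charge and N9 a positive one, and neither charge is left in the drawn product.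

Now put those bonds on the molecules. One partner is the same throughout, `[O-:8][N+:9]#[C:2]Cl`: a chlorine on C2, then C2 joined to N9, then N9 joined to O8. The other partner, here `C[C:4](=[S:3])c1ncco1`, brings S3 and C4. Read the two ends against each other: C2 takes up S3 at one end of the chain, and O8 takes up C4 at the other end. The product, here `C[C@:4]1(c2ncco2)[O:8][N:9]=[C:2](Cl)[S:3]1`, holds a ring of five atoms, running C4, O8, N9, C2, S3 and back to C4. The chlorine stays on C2, and C4 keeps both of the groups it started with. Each member is one reaction step, and at its transition state the reacting atoms form a ring of five atoms.

What differs? Only one group, and it sits directly on C4, the atom that carries S3 and receives O8. The second group on C4 is a methyl group in all four members. The varied partners are `CC(=S)c1ncco1` for the oxazol-2-yl member, `COCC(C)=S` for the methoxymethyl member, `CC(C)=S` for the methyl member and `CCC(C)=S` for the ethyl member.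

You can sort these by what is drawn. The oxazol-2-yl group is a five-atom ring of three carbons, one nitrogen and one oxygen, attached through the carbon that stands between the ring nitrogen and the ring oxygen. The other three groups are open chains, attached through a carbon with only single bonds. Within those three, the attached carbon of the methyl group bears hydrogens alone, that of the ethyl group bears a further carbon, and that of the methoxymethyl group bears an oxygen. In the methyl member, C4 therefore carries two identical groups.

That leaves three questions. How high is the barrier in each member? How wide is the spread? And which other quantity changes from member to member alongside it?

For the heights we need a common footing: energies are given in electronic energy at ωB97M-V/def2-TZVP//B3LYP-D3(BJ)/def2-SVP in the gas phase, unless something else is named, and a barrier is counted from the separated molecules. With that settled, here are the four barriers: in rising order of the barrier in electronic energy above the separated molecules at ωB97M-V/def2-TZVP//B3LYP-D3(BJ)/def2-SVP in the gas phase: the oxazol-2-yl member, 1.8 kcal/mol, and the methoxymethyl member, 1.9 kcal/mol, and the methyl member, 2.0 kcal/mol, and the ethyl member, 2.1 kcal/mol, about the same. The spread across the series comes to a range of 0.3 kcal/mol between the lowest and the highest value of the barrier in electronic energy above the separated molecules at ωB97M-V/def2-TZVP//B3LYP-D3(BJ)/def2-SVP in the gas phase in the series.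

Now take one other quantity at a time, beginning with the energy of the whole step. What does closing the ring release in each member? In rising order of the reaction energy in electronic energy between the separate, relaxed molecules of the two sides at ωB97M-V/def2-TZVP//B3LYP-D3(BJ)/def2-SVP in the gas phase: the ethyl member, -58.0 kcal/mol, and the methoxymethyl member, -57.7 kcal/mol, and the methyl member, -57.1 kcal/mol, about the same; the oxazol-2-yl member, -52.8 kcal/mol.

Next come the atoms themselves, and for those we need one more convention: charges are IAO charges and bond orders are Wiberg bond orders in the IAO basis, at B3LYP-D3(BJ)/def2-SVP. S3 is the atom to look at, as it is the one that takes up C2. In rising order of the charge on S3 at the transition state: the ethyl member, -0.10 e, and the methyl member, -0.10 e, and the methoxymethyl member, -0.09 e, about the same; the oxazol-2-yl member, -0.03 e.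

C4 deserves the same look, as the varied group stands right on it. The calculation places -0.05 e on C4 at the transition state of the oxazol-2-yl member and -0.02 e on C4 at the transition state of the methoxymethyl member. Beside these stand 0.01 e on C4 at the transition state of the methyl member and 0.00 e on C4 at the transition state of the ethyl member.

The last question concerns the two new bonds. Where on the path does the transition state lie? The transition state is early in all four members. And how far has each new bond come in each member? Take the oxazol-2-yl group to begin with: C2-S3 has covered 23% of the way to its product bond order at the transition state of the oxazol-2-yl member, and O8-C4 has covered 13% of the way to its product bond order. Turn then to the chain that bears an oxygen: C2-S3 has covered 19% of the way to its product bond order at the transition state of the methoxymethyl member, and O8-C4 has covered 17% of the way to its product bond order. For this member the calculation adds a plain statement: C2-S3 and O8-C4 are about equally far along at the transition state of the methoxymethyl member. With two methyl groups on C4, C2-S3 has covered 20% of the way to its product bond order at the transition state of the methyl member, and O8-C4 has covered 17% of the way to its product bond order. Finally, with the ethyl group in place, C2-S3 has covered 20% of the way to its product bond order at the transition state of the ethyl member, and O8-C4 has covered 16% of the way to its product bond order.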